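I start with what the forecaster could see: two drawn molecules, the list of bonds that change, the method and the medium. It could see no energy, no distance and no bond order. I keep that line in mind as I go.

I name the players. In the calculation's terms, partner A is `[CH2:8]=[N+:2]([O-:7])CC(=O)OC`, which bears N2, O7 and C8, and partner B is `O=C1[CH:6]=[CH:9]CO1`, which bears C6 and C9. I read partner A as drawn. N2 carries a formal positive charge, O7 a formal negative one, and C8 is a bare methylene end doubly bonded to N2. An ester group hangs off N2 through one methylene carbon. Partner B is a five-membered lactone ring with a carbon-carbon double bond, and C6 sits next to the carbonyl carbon. The product is `COC(=O)C[N:2]1[CH2:8][C@H:9]2COC(=O)[C@H:6]2[O:7]1`. C8-C9 forms. O7-C6 forms. A new five-membered ring closes, fused to the lactone.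

Now the reasoning from the structures alone. The forecaster reasoned that the unsubstituted methylene end makes the dipole small and reactive. It reasoned that the ester arm on nitrogen would act only as a mild inductive influence. The forecaster thought that the carbonyl group makes the beta carbon of the lactone the electrophilic end. It mistook the carbon terminus of the dipole for the nucleophilic one, which in a nitrone such as this is the oxygen. From this it expected the carbon-carbon distance at the saddle point to be the shorter of the two and the carbon-oxygen distance the longer. The forecaster argued that the pull of the carbonyl group should bring the barrier below that of a simple alkene. It expected a saddle point that would still look like the separated partners.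

I turn to the geometry. The reacting atoms form a ring of five atoms at the saddle point, in the exo arrangement. I ask about the carbon-carbon contact. The optimised structure has a C8-C9 distance of 2.09 Å at the transition state. The forecast of 2.20 Å for C8-C9 is 0.11 Å longer than the calculated value and counts as a hit. For scale I note where this bond ends up, at a C8-C9 distance of 1.55 Å at the product end of the path. Next, the carbon-oxygen contact. Here I find an O7-C6 distance of 2.17 Å at the transition state. On this second distance, the forecast of 2.35 Å for O7-C6 is 0.18 Å longer than the calculated value. This bond arrives at an O7-C6 distance of 1.44 Å at the product end of the path.

How high is the climb? I fix the convention before any energy: unless something else is named, an energy here is an electronic energy at B3LYP-D3(BJ)/def2-TZVP on geometries from B3LYP-D3(BJ)/def2-SVP in the gas phase, and a barrier is counted from the separated molecules. I split the climb into what it costs to bend each molecule and what the bent molecules give back: the 15.5 kcal/mol of electronic energy to distort partner A, the 9.8 kcal/mol of electronic energy to distort partner B and the electronic interaction energy of -20.8 kcal/mol between them add up to the barrier of 4.5 kcal/mol in electronic energy above the separated molecules at B3LYP-D3(BJ)/def2-SVP in the gas phase. That was the geometry level. With the triple-zeta energy, the computed result is a barrier of 10.7 kcal/mol in electronic energy above the separated molecules at B3LYP-D3(BJ)/def2-TZVP//B3LYP-D3(BJ)/def2-SVP in the gas phase. As to the height, the blind forecast of 11.0 kcal/mol for the barrier in electronic energy above the separated molecules at B3LYP-D3(BJ)/def2-TZVP//B3LYP-D3(BJ)/def2-SVP in the gas phase lies 0.3 kcal/mol over the calculated value and counts as a hit. Beyond the saddle point the product lies at a reaction energy of -20.3 kcal/mol in electronic energy between the separate, relaxed molecules of the two sides at B3LYP-D3(BJ)/def2-TZVP//B3LYP-D3(BJ)/def2-SVP in the gas phase.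

One question is left: how far have the bonds come at the top? I need a definition for that: bond orders are Wiberg bond orders in the IAO basis and charges are IAO charges, at B3LYP-D3(BJ)/def2-SVP. I take the forming bonds one at a time. C8-C9 stands at 46% of its change in bond order at the transition state. O7-C6 stands at 34% of its change in bond order. The mean follows: on average the two forming bonds stand at 40% of their change in bond order. The old multiple bonds are still there in part, with C8-N2 with a bond order of 1.33 and C9-C6 with a bond order of 1.44. For the position of the saddle point along the path, the blind forecast that the transition state would be early holds: this is an early transition state. On the same geometries the more reliable ωB97M-V/def2-TZVP gives this step a barrier of 11.5 kcal/mol and a reaction energy of -30.6 kcal/mol.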